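Look first at what sits on the reacting atoms, and take one member as your drawing: `N#Cc1ccc([N:2]=[N+:5]=[N-:1])cc1.C/[CH:8]=[CH:6]\CC#N>>C[C@@H:8]1[N:2](c2ccc(C#N)cc2)[N:5]=[N:1][C@@H:6]1CC#N`. The alkene `C/[CH:8]=[CH:6]\CC#N` is the same in all seven members. C8 carries a methyl group, and C6 carries a methylene group bearing the cyano group. The azide chain runs N2, N5, N1, as you see in `N#Cc1ccc([N:2]=[N+:5]=[N-:1])cc1`. N1 at the end of the chain has no group on it, and N2 bears the group that varies.

What has to happen? Two new bonds form, N2-C8 and N1-C6, and the reacting atoms make a ring of five atoms at the transition state. As drawn, C8-C6 drops to a single bond, and N2-N5 drops to a single bond as well.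

What differs from member to member? Just the group on N2, which stands directly on a reacting atom. You can sort the members by the atom that joins that group to N2. In five of them it is a ring carbon: 4-cyanophenyl, 4-fluorophenyl, 4-chlorophenyl, 4-(trifluoromethyl)phenyl and 3-fluorophenyl. In these five, the atoms that tell them apart stand out on the ring, away from N2. In the phenylsulfonyl member, `[N-]=[N+]=NS(=O)(=O)c1ccccc1`, it is sulfur. In the trimethylsilyl member, `C[Si](C)(C)N=[N+]=[N-]`, it is silicon.

So what would you forecast from the drawings alone? The forecaster reasoned that the alkene would be the electron-richer partner. It reasoned that the decisive interaction would be between the filled orbital of the alkene and the empty orbital of the azide. The forecaster argued that any group able to lower that empty orbital should lower the barrier. The forecaster expected that the phenylsulfonyl member would have the lowest barrier because it would carry the strongest withdrawal directly on N2. Among the ring groups, the cyano group should be the strongest acceptor, with the trifluoromethyl group next by induction alone. Fluorine in the 3-fluorophenyl member should withdraw with no back-donation to offset it. Chlorine would be a weaker net acceptor, and back-donation should almost cancel the pull of fluorine in the 4-fluorophenyl member. The trimethylsilyl member was thought to be a different case. The forecaster reasoned that the silicon group would ease the approach to the alkene and would lack a conjugated acceptor. Its polarizable bonds should stabilize charge developing at N2. The forecaster expected that this member would land in the middle of the series.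

Now for the numbers, and first the ground they stand on: unless the sentence names something else, read every energy as electronic energy at ωB97M-V/def2-TZVP on geometries from B3LYP-D3(BJ)/def2-SVP in the gas phase and every barrier as measured from the separated molecules.

The blind forecast that the barriers would rise in the order the phenylsulfonyl member, the 4-cyanophenyl member, the 4-(trifluoromethyl)phenyl member, the trimethylsilyl member, the 3-fluorophenyl member, the 4-chlorophenyl member and the 4-fluorophenyl member does not hold: in rising order of the barrier in electronic energy above the separated molecules at ωB97M-V/def2-TZVP//B3LYP-D3(BJ)/def2-SVP in the gas phase: the phenylsulfonyl member, 17.1 kcal/mol, and the 4-fluorophenyl member, 17.3 kcal/mol, and the 3-fluorophenyl member, 17.7 kcal/mol, and the 4-(trifluoromethyl)phenyl member, 17.7 kcal/mol, and the 4-cyanophenyl member, 17.7 kcal/mol, and the 4-chlorophenyl member, 18.0 kcal/mol, about the same; the trimethylsilyl member, 21.6 kcal/mol. The series as a whole shows a range of 4.5 kcal/mol between the lowest and the highest value of the barrier in electronic energy above the separated molecules at ωB97M-V/def2-TZVP//B3LYP-D3(BJ)/def2-SVP in the gas phase in the series.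

Which other quantity changes from member to member? Begin with the reaction energy. In rising order of the reaction energy in electronic energy between the separate, relaxed molecules of the two sides at ωB97M-V/def2-TZVP//B3LYP-D3(BJ)/def2-SVP in the gas phase: the 4-cyanophenyl member, -32.9 kcal/mol, and the 3-fluorophenyl member, -32.8 kcal/mol, and the 4-(trifluoromethyl)phenyl member, -32.8 kcal/mol, and the 4-chlorophenyl member, -32.5 kcal/mol, and the 4-fluorophenyl member, -32.3 kcal/mol, about the same; the phenylsulfonyl member, -31.2 kcal/mol; the trimethylsilyl member, -26.4 kcal/mol.

Now go to the transition state. How long is the forming bond on N2 there? In rising order of the length of N2-C8 at the transition state: the trimethylsilyl member, 2.11 Å; the 3-fluorophenyl member, 2.18 Å, and the 4-(trifluoromethyl)phenyl member, 2.18 Å, and the 4-cyanophenyl member, 2.18 Å, and the 4-fluorophenyl member, 2.18 Å, and the phenylsulfonyl member, 2.18 Å, about the same; the 4-chlorophenyl member, 2.22 Å. Set N1-C6 beside it in a few members. With silicon on N2, N2-C8 at the transition state of the trimethylsilyl member, 2.11 Å, and N1-C6, 2.09 Å, are about the same. With sulfur on N2, N1-C6 at the transition state of the phenylsulfonyl member, 2.12 Å, is shorter than N2-C8, 2.18 Å. With chlorine on the ring, N1-C6 at the transition state of the 4-chlorophenyl member, 2.11 Å, is shorter than N2-C8, 2.22 Å.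

How far have these bonds come by then? For that you need bond orders, and the bond orders are of Wiberg's kind, in the IAO basis, at B3LYP-D3(BJ)/def2-SVP. In rising order of the share of its change in bond order that N2-C8 has made at the transition state: the 4-chlorophenyl member, 30%, and the phenylsulfonyl member, 31%, and the 3-fluorophenyl member, 33%, and the 4-(trifluoromethyl)phenyl member, 33%, and the 4-cyanophenyl member, 33%, and the 4-fluorophenyl member, 33%, about the same; the trimethylsilyl member, 39%. Now the partner bond in the same three members. N1-C6 has made 41% of its change in bond order at the transition state of the trimethylsilyl member. N1-C6 has made 38% of its change in bond order at the transition state of the phenylsulfonyl member, and N1-C6 has made 37% of its change in bond order at the transition state of the 4-chlorophenyl member.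

Where does that leave the saddle point on the path? The transition state is early in all seven members.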